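`CN(C)[C:3]([O:2][CH2:5][C:1](C1CC1)=[CH2:8])=[S:4]`

To get from left to right, S4-C8 has to be made and O2-C5 has to be broken: `CN(C)[C:3]([O:2][CH2:5][C:1](C1CC1)=[CH2:8])=[S:4]>>CN(C)[C:3](=[O:2])[S:4][CH2:8][C:1](C1CC1)=[CH2:5]`. As drawn, from left to right, this step is a [3,3] rearrangement of an O-allylic thiono compound to the S-allylic thiolo compound, drawn as one step. The starting molecule is built around C3, which carries a dimethylamino group through its nitrogen, a double bond to S4 and a single bond to O2. O2 is tied to C5, a methylene carbon, and C5 is joined to C1. C1 has three partners: C5, a cyclopropyl ring, and C8, a terminal methylene carbon held by a double bond. C5 and C8 each carry two hydrogens and no other group. The product on the right is an isomer of the starting molecule, with sulfur in the chain where oxygen stood. C3-O2 rises to a double bond, and S4-C3 drops to a single bond. C5-C1 rises to a double bond, and C1-C8 drops to a single bond. C5 is then the terminal methylene carbon of the product, and C8 is a methylene carbon lying between S4 and C1. The reacting atoms form a ring of six atoms: O2, C3, S4, C8, C1 and C5. A reaction energy is the difference between the reactant and the product, each at its lowest located minimum; both levels are run on one set of geometries, from B3LYP-D3(BJ)/def2-SVP; electronic energies in the gas phase are used throughout. From B3LYP-D3(BJ)/def2-SVP to ωB97M-V/def2-TZVP this step's reaction energy goes from -11.9 kcal/mol to -13.1 kcal/mol: a shift of -1.2 kcal/mol. Among the 344 steps counted for this class, the median shift is -1.3 kcal/mol and eight of ten fall between -1.9 kcal/mol and -0.8 kcal/mol; this step is among those counted and lies inside that span. For a further step in this class, take 1.3 kcal/mol off its reaction energy at B3LYP-D3(BJ)/def2-SVP to estimate the one at ωB97M-V/def2-TZVP, allowing 0.6 kcal/mol, that span's farthest reach from its median; that margin is on the change of level alone. This step by the rule: -11.9 kcal/mol less 1.3 kcal/mol comes to -13.2 kcal/mol, against -13.1 kcal/mol at ωB97M-V/def2-TZVP, a gap of 0.1 kcal/mol, inside the margin.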